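Bonds to make and break in `C[Si](C)(C)C[C:1](/[CH:9]=[CH:6]\[O:2][C:7](C)=O)=[O:3]>>C[Si](C)(C)C/[C:1](=[CH:9]/[CH:6]=[O:2])[O:3][C:7](C)=O`: O3-C7 forms and O2-C7 breaks. Those are the only two bonds that appear or vanish; everything else is a reshuffling of double bonds along the chain.

Note to self: read the reactant `C[C:7](=O)[O:2]/[CH:6]=[CH:9]\[C:1](=[O:3])C[Si](C)(C)C` from the silicon end. A trimethylsilyl group hangs on a methylene carbon, and that methylene is attached to the ketone carbon C1, whose carbonyl oxygen is O3. C1 is joined to C9, C9 is double-bonded to C6, and C6 carries O2. O2 is the ester oxygen: it links C6 to C7, the carbonyl carbon of an acetyl group. So the acetyl group is attached at one end of the chain, and a bare carbonyl oxygen stands at the other end, with three carbons, C1, C9 and C6, between O3 and O2. As drawn, C1 and O2 stand on the same side of the double bond between C9 and C6.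

The step hands the acetyl group from O2 to O3. C7 keeps its methyl group and its own carbonyl oxygen. Now the electrons along the chain: O3-C1 drops to a single bond, C1-C9 rises to a double bond, C9-C6 drops to a single bond, and C6-O2 rises to a double bond. The trimethylsilyl group and its methylene carbon keep all their bonds.

That gives the product `C[C:7](=O)[O:3]/[C:1](=[CH:9]\[CH:6]=[O:2])C[Si](C)(C)C`. C1 now bears the acetyl-capped O3, and C6 has become an aldehyde carbon, with one hydrogen and a double bond to O2. Both ends of the reaction are drawn with the same arrangement: an acetoxy group on one end of a carbon-carbon double bond and a carbonyl group on the other. In the product, O3 and C6 stand on the same side of the double bond between C1 and C9.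

So how high is the pass between these two structures?

Energies are electronic, at B3LYP-D3(BJ)/def2-SVP; the barrier is counted from the minimum at the reactant end of the path; each number in a solvent rests on single points at the gas-phase geometries and is set against the gas phase; 0.5 kcal/mol or less counts as about the same. The calculation gives a barrier of 12.6 kcal/mol in the gas phase for the transfer of the acetyl group from O2 to O3. With the conductor-like model, acetonitrile leaves the barrier unchanged to the tenth of a kcal/mol; toluene leaves it unchanged to the tenth of a kcal/mol: both count as about the same as in the gas phase. With SMD, acetonitrile lowers the barrier by 0.4 kcal/mol; toluene lowers it by 0.3 kcal/mol: both count as about the same as in the gas phase. Which of the two continuum models is used, the conductor-like one or SMD, moves the barrier by no more than 0.5 kcal/mol for either solvent. The charges are IAO charges. The labelled atoms are, as drawn, O2, O3, C1, C6, C7 and C9: O3-C7 forms, O2-C7 breaks, O3-C1 and C9-C6 drop to single bonds, and C1-C9 and C6-O2 rise to double bonds. At the transition state the labelled atoms bear 0.14 e more charge, signs aside, than at the reactant end of the path. Of every 100 steps computed alike whose labelled atoms bear over 0.10 e more charge, signs aside, at the transition state, acetonitrile in the conductor-like model lowers the barrier in 62, leaves it about the same in 21 and raises it in 17: this step is one of the 21 with about the same barrier; in SMD acetonitrile leaves this step's barrier about the same.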